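In `CN(C)[C@@H]1[C@@H](C=O)[C@H:4]2[CH:3]=[N:2][C@:9]1(C)[N:6]=[N:7]2>>CN(C)[C@@H]1[C@@H](C=O)[CH:4]=[CH:3][N:2]=[C:9]1C.[N:7]#[N:6]`, two bonds have to break, C9-N6 and N7-C4, and the drawing shows no new bond between atoms that were apart.

As drawn, from left to right, this step is a retro-Diels-Alder loss of dinitrogen from the bicyclic adduct of an azine and an alkene.

What is the reactant? `CN(C)[C@@H]1[C@@H](C=O)[C@H:4]2[CH:3]=[N:2][C@:9]1(C)[N:6]=[N:7]2` is a cage of two bridgehead carbons, C4 and C9, joined by three bridges of two atoms each. One bridge is the pair N6 and N7, held by a double bond, with N6 on C9 and N7 on C4. The second bridge is the pair C3 and N2, also held by a double bond, with C3 on C4 and N2 on C9. The third bridge is a pair of saturated carbons that carry no labels.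

What comes away, and what stays? N6 and N7 leave as dinitrogen, `N#N`. All the other heavy atoms stay in one molecule, `C[C:9]1=[N:2][CH:3]=[CH:4][C@H](C=O)[C@H]1N(C)C`. Its ring has six members, five carbons and one nitrogen. Read around that ring from C9, the order is N2, C3, C4, the carbon with the formyl group, the carbon with the dimethylamino group, and C9 again.

Which other bonds differ between the two drawings? N6-N7 rises to a triple bond. C3-N2 drops to a single bond. C9-N2 rises to a double bond, and C4-C3 rises to a double bond. The double bond of the reactant's carbon-nitrogen bridge has thus moved, and the product ring holds two double bonds, joined through N2 and C3.

What does the step bear at its reacting atoms? C9 carries a methyl group, and that group stays on C9 in the product. C4 carries one hydrogen where C9 has the methyl group, C3 also carries one hydrogen, and N2 carries no substituent. The two bridgeheads therefore differ as drawn.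

What stands next to them? The neighbour of C9 in the saturated bridge is the carbon with the dimethylamino group. The neighbour of C4 in that bridge is the carbon with the formyl group. These two carbons are bonded to each other, and each carries one hydrogen. Both groups stay on those same carbons in the product.

Energies are electronic, at B3LYP-D3(BJ)/def2-SVP in the gas phase, counted from the minimum at the reactant end of the path; how far a bond has come means the share made of its change in Wiberg bond order between the path's two ends. 7.4 kcal/mol is the barrier, -33.5 kcal/mol the reaction energy. At the saddle point C9-N6 measures 1.80 Å (bond order 0.57) and N7-C4 measures 1.85 Å (bond order 0.57).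

The 376 steps of its class, computed alike, have a median of 39% for how far the two breaking bonds have come at the saddle point, and eight of ten lie between 36% and 42%; here it is 39% on the mean: this step lies inside that span. Cut in two at their median reaction energy, -35.3 kcal/mol, these steps stand so: the more downhill half has its saddle points at a median of 38%, the other half at 39%: within a point of each other: in this class the two halves do not part; this step is of the less downhill half. Three classes computed alike, in the order of their median reaction energies, each with that median and with the median of how far the bonds have come at its saddle points: this step's class, 376 steps: -35.3 kcal/mol, 39%; a four-electron ring opening of a 2H-oxete, 237 steps: -27.4 kcal/mol, 49%; a [2+2] cycloreversion of a beta-lactam to an alkene and an isocyanate, 36 steps: +13.8 kcal/mol, 66%. A next step of this step's class has 3 points to allow for around the class's median: eight of ten or more of its steps keep within that.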